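`C[Si](C)(C)[C:1]1=[C:8](C)[CH2:3][O:9][C:7](=O)[CH2:5]1`

Bonds C5-C7 and C3-O9 are the ones to look at in `C[Si](C)(C)[C:1]1=[C:8](C)[CH2:3][O:9][C:7](=O)[CH2:5]1>>C[Si](C)(C)[C:1]([C:8](C)=[CH2:3])=[CH2:5].O=[C:7]=[O:9]`. The starting material is a cyclic ester with six atoms in its ring, one of them oxygen, and one carbon-carbon double bond in that ring. C7 is the carbonyl carbon of the ester: it carries its own carbonyl oxygen and sits between the ring oxygen O9 and the methylene carbon C5. C5 is attached to C1, and C1 is joined by the ring double bond to C8. C8 is attached to another methylene carbon, C3, which closes the ring at O9. A trimethylsilyl group sits on C1, and a methyl group sits on C8. In the reaction C5-C7 breaks and C3-O9 breaks, in the same step, and the ring comes apart into two molecules. C7 and O9 leave as carbon dioxide, with O9-C7 rising to a double bond. The other molecule is an open-chain diene: C5-C1 rises to a double bond, C8-C3 rises to a double bond, and C1-C8 drops to a single bond, with C5 and C3 now methylene ends.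

We have computed 45 reactions of this reaction's class ourselves and counted them into a card (the numbers of one class's reactions, counted together); as drawn, each of them is a retro-hetero-Diels-Alder loss of carbon dioxide from a 3,6-dihydro-2-pyranone to a diene; these reactions all start from a 3,6-dihydro-2-pyranone with groups at positions 4 and 5, neither of them an aryl or hetaryl group; their size: 9 to 12 non-hydrogen atoms in all. At ωB97M-V/def2-TZVP//B3LYP-D3(BJ)/def2-SVP in the gas phase, all energies are electronic; a barrier counts from the minimum at the reactant end of the path. Half of the card's barriers lie under 45.3 kcal/mol, half over it; the middle eight tenths reach from 36.4 kcal/mol to 50.5 kcal/mol. As an estimate for a member left out, the median of the others has a mean absolute error of 3.3 kcal/mol; for 58% of the members it lies within two kcal/mol. For this reaction the estimate, the median of the other members, is 45.3 kcal/mol. The barrier that the calculation finds for this reaction is 46.6 kcal/mol. Against the card's middle eight tenths this barrier lies inside the span. The estimate is 1.3 kcal/mol too low; this miss is smaller than the card's mean error, 3.3 kcal/mol. At the saddle point, for C5-C7 eight of ten of the card's reactions have 1.69 Å to 1.80 Å, the card estimates 1.75 Å, and the calculation gives 1.73 Å; for C3-O9 eight of ten of the card's reactions have 2.14 Å to 2.22 Å, the card estimates 2.18 Å, and the calculation gives 2.21 Å.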